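`CC(=O)[CH:3]=[N+:1]=[N-:6].C[C:7]([N+](=O)[O-])=[CH2:9]`

Student: When this diazo compound adds to the nitroalkene, what happens to the bonds along the way, and where does the top of the hill lie?

Start with the ring in which everything takes place. The reacting atoms are C3, N1, N6, C9 and C7, and at the transition state they form a ring of five atoms. Three of them come from the diazo ketone `CC(=O)[CH:3]=[N+:1]=[N-:6]`: C3 is the carbon that carries the acetyl group, N1 is the middle nitrogen with the formal positive charge, and N6 is the terminal nitrogen with the formal negative charge. The other two come from the nitroalkene `C[C:7]([N+](=O)[O-])=[CH2:9]`: C7 carries the methyl group and the nitro group, and C9 is the methylene end.

Now read the product, `CC(=O)[C@H:3]1[N:1]=[N:6][CH2:9][C@:7]1(C)[N+](=O)[O-]`. C3-C7 forms, and N6-C9 forms, so two new single bonds close a five-membered ring. Inside each partner the drawing changes as well. C3-N1 drops to a single bond, and C7-C9 drops to a single bond. The ring still holds a nitrogen-nitrogen double bond, now without formal charges.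

That leaves several questions open. How are the two new bonds placed at the start of the stretch in which the bonds change? Where on that stretch does the transition state come? How high is it? And does the change run in one go or in separate stages?

Two conventions are needed to follow the path. On the energies, barriers are counted from the complex of the two partners; unless something else is named they are given in electronic energy, in the gas phase, at B3LYP-D3(BJ)/def2-SVP. On the bonds, bond orders are Wiberg bond orders in the IAO basis.

Look at the reactant end, and there at the two gaps that have to close, the one between the two carbons and the one between the terminal nitrogen and the methylene carbon. In the calculation, at 1% of the stretch of the path in which the bonds change the electronic energy at B3LYP-D3(BJ)/def2-SVP in the gas phase is 9.0 kcal/mol above the complex of the two partners, with C3-C7 at 2.76 Å (bond order 0.04), N6-C9 at 2.52 Å (0.06).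

As for the course of the change from there, along the path the bonds change in one stage.

The next thing to look for is the top of the energy profile. According to the computed path, the transition state comes at 49% of the stretch of the path in which the bonds change. Keep your eye on the same two gaps at that place: at 49% of the stretch of the path in which the bonds change the electronic energy at B3LYP-D3(BJ)/def2-SVP in the gas phase is 23.1 kcal/mol above the complex of the two partners, with C3-C7 at 2.26 Å (bond order 0.33), N6-C9 at 2.01 Å (0.46).

How does that place rank on the way from reactants to product? Here judged by how far the bond changes have come, the transition state is central.

What remains is the height of the climb as a barrier. The optimised saddle point gives a 23.1 kcal/mol barrier in electronic energy above the complex of the two partners at B3LYP-D3(BJ)/def2-SVP in the gas phase. A single-point energy on the same geometries yields a 25.0 kcal/mol barrier in electronic energy above the complex of the two partners at ωB97M-V/def2-TZVP//B3LYP-D3(BJ)/def2-SVP in the gas phase.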